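`C[C:1]#[N+:7][CH-:5][C:4](Oc1ccccc1)=[CH2:6]>>C[C:1]1=[N:7][CH:5]=[C:4](Oc2ccccc2)[CH2:6]1`

`C[C:1]#[N+:7][CH-:5][C:4](F)=[CH2:6]>>C[C:1]1=[N:7][CH:5]=[C:4](F)[CH2:6]1`

Read from left to right, both reactions drawn here are of one class: each is a 1,5-electrocyclisation of a C-vinyl nitrile ylide.

In the phenoxy member and the fluoro member alike, the atoms that change their bonding form the same open chain: C1, N7, C5, C4 and C6. C1 carries a methyl group and is drawn with a triple bond to N7, which bears a formal positive charge. N7 is joined to C5, a carbon with one hydrogen and a formal negative charge, and C5 is joined to C4. C4 is double-bonded to C6, a terminal methylene carbon. The two ends of the chain join: C1-C6 forms, and no bond breaks. C4-C6 drops to a single bond, C5-C4 rises to a double bond, and C1-N7 is drawn as a double bond in the product. Each product is neutral, with no formal charges. Each is a five-membered ring of four carbons and one nitrogen. The one group that is changed sits on C4: an oxygen bearing a phenyl ring in the phenoxy member, a fluorine atom in the fluoro member. C4 takes no new bond itself; it is the neighbour of C6, one end of C1-C6. In each product the group stays on C4, the ring carbon between C5 and C6.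

The level and the medium stay the same throughout: B3LYP-D3(BJ)/def2-SVP, in the gas phase; either member's barrier starts from the reactant at its lowest located minimum; no structure is optimised anew for the other kind of energy: geometries and harmonic frequencies are those of B3LYP-D3(BJ)/def2-SVP; at 1.0 kcal/mol or less a gap counts as too close to call; to get the zero-point-corrected energy, the harmonic vibrations' zero-point energy is added to the electronic energy. The phenoxy member comes to a barrier of 13.6 kcal/mol in electronic energy, the fluoro member to one of 15.2 kcal/mol: the two lie 1.6 kcal/mol apart, and the phenoxy member has the lower barrier. In the zero-point-corrected energy, the phenoxy member has a barrier of 13.3 kcal/mol and the fluoro member one of 14.9 kcal/mol: the two lie 1.6 kcal/mol apart, and the phenoxy member has the lower barrier. Between electronic energy and the zero-point-corrected energy the two barriers move by -0.3 kcal/mol (the phenoxy member) and -0.3 kcal/mol (the fluoro member); the gap, the fluoro member's barrier less the phenoxy member's, stays at +1.6 kcal/mol: unchanged to the tenth. Across 112 counted pairs of 98 reactions in this class, a gap moves by 0.1 kcal/mol in the median where a barrier moves by 0.4 kcal/mol (sizes alone), and by 0.3 kcal/mol or less in eight pairs of ten; of the 57 pairs whose gap is called in electronic energy, the order in the zero-point-corrected energy is the same in 54, the reverse in none and too close to call in 3; this pair is among those counted. Where a further pair of the class comes in, take the gap in electronic energy as the estimate of the gap in the zero-point-corrected energy, usually to within 0.3 kcal/mol; against a gap's 0.1 kcal/mol, a barrier's own median move is 0.4 kcal/mol: twice as much or more; what is counted is what the change of the kind of energy does to a pair's gap, not the error of the harmonic treatment. For this pair the gap's move is 0.0 kcal/mol: within the 0.3 kcal/mol that covers eight cases of ten; and the order stands: the lower barrier is the phenoxy member's in electronic energy and in the zero-point-corrected energy.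

How often such an estimate holds was counted on some computed cases of the class; for further cases it may hold less often.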